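`CC(=O)[N-:9]/[N+:7](C)=[N:4]/C(F)F.Br[C:1]#[CH:2]>>CC(=O)[N:9]1[N:7](C)[N:4](C(F)F)[CH:2]=[C:1]1Br`

`CC(=O)[N-:9]/[N+:7](C)=[N:4]/C(F)F.FC(F)(F)[C:1]#[CH:2]>>CC(=O)[N:9]1[N:7](C)[N:4](C(F)F)[CH:2]=[C:1]1C(F)(F)F`

The two reactions shown share their class: either one, taken from left to right as drawn, is a 1,3-dipolar cycloaddition of an azimine to an alkyne.

The bromo member and the trifluoromethyl member share one azimine, `CC(=O)[N-:9]/[N+:7](C)=[N:4]/C(F)F`, a chain of three nitrogen atoms in which N9 carries an acetyl group and the negative formal charge, N7 a methyl group and the positive formal charge, and N4 a difluoromethyl group. On the left-hand side this azimine stands beside a terminal alkyne: `Br[C:1]#[CH:2]` in the bromo member, `FC(F)(F)[C:1]#[CH:2]` in the trifluoromethyl member. On the right-hand side stands a single molecule in each reaction, `CC(=O)[N:9]1[N:7](C)[N:4](C(F)F)[CH:2]=[C:1]1Br` and `CC(=O)[N:9]1[N:7](C)[N:4](C(F)F)[CH:2]=[C:1]1C(F)(F)F`, with a five-membered ring of N9, N7, N4, C2 and C1 and no formal charges. Two bonds form in each reaction, N4-C2 and N9-C1; these are the bonds that the right-hand side has and the left-hand side has not. N4-N7, drawn double on the left, drops to a single bond. C2-C1, drawn triple on the left, is drawn double on the right. No pair of atoms bonded on the left-hand side is parted on the right-hand side. The one change from member to member is the group on C1: a bromine atom in the bromo member, a trifluoromethyl group in the trifluoromethyl member. On the left-hand side that group sits directly on C1, one end of the alkyne triple bond. On the right-hand side it sits on the same atom, there a ring carbon bonded to N9. It therefore stands on an atom whose bonds change.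

Only the level changes; the reaction energies stay electronic and in the gas phase; reaction energies are ranked with their signs, the more negative being the lower, and not ranked at 1.0 kcal/mol or less apart; structures are not part of the comparison: reactants and products are those optimised at B3LYP-D3(BJ)/def2-SVP for both levels; both reaction energies are defined alike: the difference between the separate, relaxed molecules of the two sides, with the left-hand side subtracted. At B3LYP/def2-SVP the bromo member shows a reaction energy of -62.6 kcal/mol, the trifluoromethyl member one of -64.4 kcal/mol; the trifluoromethyl member's reaction energy is the lower of the two, by 1.8 kcal/mol. The reaction energies at B3LYP-D3(BJ)/def2-SVP are -71.1 kcal/mol (the bromo member) and -72.5 kcal/mol (the trifluoromethyl member); the difference comes to 1.4 kcal/mol, and the lower value belongs to the trifluoromethyl member. Run the trifluoromethyl member's reaction forwards and the bromo member's backwards, on paper: the energy of that exchange is the trifluoromethyl member's reaction energy less the bromo member's. From B3LYP/def2-SVP to B3LYP-D3(BJ)/def2-SVP, -8.5 kcal/mol is the shift of the bromo member's reaction energy and -8.1 kcal/mol that of the trifluoromethyl member's; the difference was -1.8 kcal/mol and becomes -1.4 kcal/mol: a change of 0.4 kcal/mol. The count for this class covers 570 pairs built from 377 reactions: 0.4 kcal/mol is the median size of a difference's change, 8.0 kcal/mol that of a reaction energy's shift; in eight pairs out of ten the change is 0.9 kcal/mol or less; of 460 pairs with a lower member at B3LYP/def2-SVP, that member is still the lower at B3LYP-D3(BJ)/def2-SVP in 424, the other one in none, and the call is too close in 36; that count includes this pair. For a pair of the class that was not counted, take the difference as it stands at B3LYP/def2-SVP and use that value at B3LYP-D3(BJ)/def2-SVP: eight pairs out of ten stay within 0.9 kcal/mol; of the 460 ranked pairs the ranking survives in 424; for a single reaction energy the median shift is 8.0 kcal/mol, two times the difference's 0.4 kcal/mol or more; the 0.9 kcal/mol reflects how the differences scatter, not how accurate either level is. This pair: a change of 0.4 kcal/mol in the difference, within the 0.9 kcal/mol that covers eight pairs in ten; at B3LYP/def2-SVP as at B3LYP-D3(BJ)/def2-SVP, the lower reaction energy belongs to the trifluoromethyl member.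

How often such an estimate holds was counted on some computed cases of the class; for further cases it may hold less often.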